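Read the left side of `C[B-:5](C)([CH2:2][CH:4]=[CH2:7])[N+:6](C(F)F)=[CH2:8]>>C[B:5](C)[N:6](C(F)F)[CH2:8][CH2:7][CH:4]=[CH2:2]` atom by atom. Boron B5 carries two methyl groups and an allyl group, held through the methylene end C2 of that group. B5 is also bonded to N6, and the drawing puts a formal minus charge on boron and a formal plus charge on nitrogen. N6 carries a difluoromethyl group and is doubly bonded to the methylene end C8. The other end of the allyl group, C7, is drawn double-bonded to C4.

What must change to reach the right side? C7-C8 forms and C2-B5 breaks. In the same step C7-C4 drops to a single bond, C4-C2 rises to a double bond, and N6-C8 drops to a single bond. Both formal charges are gone on the right, where boron keeps its two methyl groups and stays on nitrogen. As drawn, from left to right, this step is a transfer of the allyl group from boron to the imine carbon within the adduct of an allylborane with an imine, over a ring of six, giving an aminoborane.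

Where do the structures of this change come from? The saddle point and the minima on both sides were optimised at B3LYP-D3(BJ)/def2-SVP. At the saddle point the reacting atoms form a ring of six atoms, in a boat: they lie roughly as in the boat form of cyclohexane, not as in its chair form.

How high is the barrier on those structures, and what is the energy of the whole step? Energies are given in electronic energy at B3LYP-D3(BJ)/def2-SVP in the gas phase, unless something else is named, and a barrier is counted from the reactant at its lowest located minimum. The calculation gives a barrier in electronic energy above the reactant at its lowest located minimum at B3LYP-D3(BJ)/def2-SVP in the gas phase that comes to 3.9 kcal/mol. For the whole step it has a reaction energy in electronic energy between the separate, relaxed molecules of the two sides at B3LYP-D3(BJ)/def2-SVP in the gas phase that comes to -38.3 kcal/mol.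

What do other levels give on the same structures? Each of them is a single point on the geometries above. Begin with M06-2X/6-31G(d). On those geometries it yields a barrier in electronic energy above the reactant at its lowest located minimum at M06-2X/6-31G(d)//B3LYP-D3(BJ)/def2-SVP in the gas phase that comes to 6.0 kcal/mol. Beside it stands a reaction energy in electronic energy between the separate, relaxed molecules of the two sides at M06-2X/6-31G(d)//B3LYP-D3(BJ)/def2-SVP in the gas phase that comes to -38.8 kcal/mol. Set against B3LYP-D3(BJ)/def2-SVP, M06-2X/6-31G(d)//B3LYP-D3(BJ)/def2-SVP raises the barrier, counted from the reactant at its lowest located minimum, by 2.1 kcal/mol, both in electronic energy in the gas phase.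

What happens with another basis set on the same functional? Next in the series is M06-2X/def2-TZVP. Here the step has a barrier in electronic energy above the reactant at its lowest located minimum at M06-2X/def2-TZVP//B3LYP-D3(BJ)/def2-SVP in the gas phase that comes to 7.1 kcal/mol. For the two sides there is a reaction energy in electronic energy between the separate, relaxed molecules of the two sides at M06-2X/def2-TZVP//B3LYP-D3(BJ)/def2-SVP in the gas phase that comes to -38.8 kcal/mol. Set against B3LYP-D3(BJ)/def2-SVP, M06-2X/def2-TZVP//B3LYP-D3(BJ)/def2-SVP raises the barrier, counted from the reactant at its lowest located minimum, by 3.2 kcal/mol, both in electronic energy in the gas phase.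

And with a second functional? It comes in with ωB97X-D/def2-SVP, whose basis set is that of the geometry's own level. On those geometries it yields a barrier in electronic energy above the reactant at its lowest located minimum at ωB97X-D/def2-SVP//B3LYP-D3(BJ)/def2-SVP in the gas phase that comes to 6.8 kcal/mol. Its counterpart for the two sides is a reaction energy in electronic energy between the separate, relaxed molecules of the two sides at ωB97X-D/def2-SVP//B3LYP-D3(BJ)/def2-SVP in the gas phase that comes to -40.8 kcal/mol. Set against B3LYP-D3(BJ)/def2-SVP, ωB97X-D/def2-SVP//B3LYP-D3(BJ)/def2-SVP raises the barrier, counted from the reactant at its lowest located minimum, by 2.9 kcal/mol, both in electronic energy in the gas phase.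

One level remains, ωB97X-D/def2-TZVP, which keeps that functional and takes another basis set. On the same geometries it yields a barrier in electronic energy above the reactant at its lowest located minimum at ωB97X-D/def2-TZVP//B3LYP-D3(BJ)/def2-SVP in the gas phase that comes to 8.1 kcal/mol. Beside it stands a reaction energy in electronic energy between the separate, relaxed molecules of the two sides at ωB97X-D/def2-TZVP//B3LYP-D3(BJ)/def2-SVP in the gas phase that comes to -40.0 kcal/mol. Set against B3LYP-D3(BJ)/def2-SVP, ωB97X-D/def2-TZVP//B3LYP-D3(BJ)/def2-SVP raises the barrier, counted from the reactant at its lowest located minimum, by 4.2 kcal/mol, both in electronic energy in the gas phase.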